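Start at the reactant end, with every bond still as drawn. The reactant is `C=[CH:2][N+:5](=C)[C:7](=C)[NH-:6]`. N5 carries the positive charge and holds three carbon groups: the vinyl carbon C2, a methylene end through a double bond, and C7. C7 in turn bears its own methylene group and the negatively charged N6, which has one hydrogen. The two charged nitrogens are therefore separated by a single atom, C7.

The product is `C=[CH:2][NH:6][C:7](=C)[N:5]=C`. Here the vinyl group sits on N6, and N5 is left neutral with its double bond to the methylene end and its bond to C7. Reading one structure against the other, N6-C2 forms and C2-N5 breaks. The vinyl group moves from one nitrogen to the other across C7, and both formal charges are gone at the end.

That leaves several things open. Where do C2, N5 and N6 stand at the start of the stretch in which the bonds change? Where on that stretch does the transition state lie? How high is the climb? Which of the two bonds has come further at the top?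

Two conventions are needed to read what comes next. For the energies, the level is B3LYP-D3(BJ)/def2-SVP in the gas phase and the energies are given in electronic energy, unless something else is named; a barrier is counted from the minimum at the reactant end of the path. For the bonds, bond orders are Wiberg bond orders in the IAO basis.

Look at the gap between N6 and C2 and at the bond that still holds C2 on N5. In the calculation, 1% into the stretch of the path in which the bonds change, the electronic energy at B3LYP-D3(BJ)/def2-SVP in the gas phase stands at 6.6 kcal/mol above the minimum at the reactant end of the path; N6-C2 is 2.37 Å long (bond order 0.06), C2-N5 is 1.45 Å long (0.96).

The next thing to find is the top of the path. As located by the calculation, the transition state lies at 32% of the stretch of the path in which the bonds change. Its place can also be rated by the bonds themselves: judged by how far the bond changes have come, the transition state is early. For the two bonds at that point, N6-C2 is further along than C2-N5 at the transition state. The path also tells whether there is any resting place on the way, and the path has a single stage.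

Now move past the top and look at the same two distances again, with C2 between its two nitrogens. The computed path shows that 51% into the stretch of the path in which the bonds change, the electronic energy at B3LYP-D3(BJ)/def2-SVP in the gas phase stands at 3.9 kcal/mol above the minimum at the reactant end of the path; N6-C2 is 1.53 Å long (bond order 0.92), C2-N5 is 1.88 Å long (0.29).

What remains is the height of the climb itself. The path's own level gives a 22.8 kcal/mol barrier in electronic energy above the minimum at the reactant end of the path at B3LYP-D3(BJ)/def2-SVP in the gas phase. A single-point energy on the same geometries yields a 23.4 kcal/mol barrier in electronic energy above the minimum at the reactant end of the path at ωB97M-V/def2-TZVP//B3LYP-D3(BJ)/def2-SVP in the gas phase.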